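`C/[CH:5]=[CH:7]/[CH:8]=[CH2:6].C[N:9]=[O:1]`

Bonds to make: C6-N9 forms, and C5-O1 forms. Nothing is marked as breaking outright. I write down what I hold: the diene `C=C/C=C/C`, with labels `C/[CH:5]=[CH:7]/[CH:8]=[CH2:6]`, and its partner `CN=O`, with labels `C[N:9]=[O:1]`.

I go along the carbon chain. C6 is the methylene end. C5 is the end that carries the methyl group. C6-C8 drops to a single bond. C7-C5 drops to a single bond. Between them, C8-C7 rises to a double bond. On the partner, N9-O1 drops to a single bond. I commit to that bookkeeping.

The product is `C[C@H]1C=CCN(C)O1`. As drawn, it is a ring of six atoms, with nitrogen and oxygen as neighbours in it.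

Now the saddle point. The reacting atoms there form a ring of six atoms, and its shape is exo. Its geometry, and the minima on both sides, were optimised at B3LYP-D3(BJ)/def2-SVP. Every other level is a single point on those structures.

What do I want to know? How high is the barrier at the level of the geometry? What does each of the other levels make of the same saddle point? How many kcal/mol lie between them?

I fix the convention before any energy: barriers are counted from the separated molecules; unless something else is named they are given in electronic energy, in the gas phase, at B3LYP-D3(BJ)/def2-SVP.

The barriers come next, level by level: the barrier in electronic energy above the separated molecules in the gas phase, always with the saddle point and the minima on both sides as optimised at B3LYP-D3(BJ)/def2-SVP, comes to 10.4 kcal/mol at B3LYP-D3(BJ)/def2-SVP, 9.8 kcal/mol at PBE0-D3(BJ)/def2-SVP and 18.3 kcal/mol at ωB97X-D/6-311+G(d,p).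

Then the reaction energies, in the same order of levels. For the geometry's own level the calculation finds a reaction energy of -36.3 kcal/mol in electronic energy between the separate, relaxed molecules of the two sides at B3LYP-D3(BJ)/def2-SVP in the gas phase. The next level yields a reaction energy of -43.7 kcal/mol in electronic energy between the separate, relaxed molecules of the two sides at PBE0-D3(BJ)/def2-SVP//B3LYP-D3(BJ)/def2-SVP in the gas phase. The remaining level comes out with a reaction energy of -35.6 kcal/mol in electronic energy between the separate, relaxed molecules of the two sides at ωB97X-D/6-311+G(d,p)//B3LYP-D3(BJ)/def2-SVP in the gas phase.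

Now the shifts in the barrier against the level of the geometry. For one of the two single-point levels, in electronic energy in the gas phase, the change from B3LYP-D3(BJ)/def2-SVP to PBE0-D3(BJ)/def2-SVP//B3LYP-D3(BJ)/def2-SVP moves the barrier, counted from the separated molecules, by 0.6 kcal/mol, which counts as about the same. For the other, in electronic energy in the gas phase, the change from B3LYP-D3(BJ)/def2-SVP to ωB97X-D/6-311+G(d,p)//B3LYP-D3(BJ)/def2-SVP raises the barrier, counted from the separated molecules, by 7.9 kcal/mol.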